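`C=CC[N+:2](=[CH2:5])[O-:4].N#C[C:6]#[C:1]C#N>>C=CC[N:2]1[CH2:5][C:6](C#N)=[C:1](C#N)[O:4]1`

`CC(C)(C)[N+:2](=[CH2:5])[O-:4].N#C[C:6]#[C:1]C#N>>CC(C)(C)[N:2]1[CH2:5][C:6](C#N)=[C:1](C#N)[O:4]1`

Taken from left to right as drawn, the one reaction is a 1,3-dipolar cycloaddition of a nitrone to an alkyne and so is the other.

The allyl member and the tert-butyl member share one molecule on the left-hand side: the alkyne, whose C6 and C1 are joined by a triple bond and each carry a cyano group. The other molecule on that side is a nitrone in both. Its N2 bears a positive formal charge, is double-bonded to the methylene carbon C5 and is singly bonded to O4, which bears a negative formal charge. The right-hand side of each reaction is one neutral molecule with a five-membered ring of N2, C5, C6, C1 and O4. Two bonds are new there: C5-C6 forms and O4-C1 forms. C5-N2 drops to a single bond, and C6-C1 drops to a double bond. The formal charges on N2 and O4 are gone. The one group changed is the substituent on N2: an allyl group in the allyl member, a tert-butyl group in the tert-butyl member. On the left-hand side this group stands directly on N2, an atom of the changing C5-N2 bond. On the right-hand side it stands on that same atom, now a ring nitrogen bonded to C5 and O4.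

The same structures, those optimised at B3LYP-D3(BJ)/def2-SVP, are used at both levels; only the level changes; the reaction energies stay electronic and in the gas phase; right-hand side less left-hand side, taken between the separate, relaxed molecules of the two sides: that is either member's reaction energy; lower means more negative or less positive, and a lower member is named only where the two differ by more than 1.0 kcal/mol.

The allyl member's reaction energy at B3LYP-D3(BJ)/def2-SVP amounts to -49.4 kcal/mol, the tert-butyl member's to -48.0 kcal/mol; the allyl member's reaction energy is the lower of the two, by 1.4 kcal/mol.

The allyl member has a reaction energy of -55.2 kcal/mol at ωB97M-V/def2-TZVP, the tert-butyl member one of -53.7 kcal/mol, so that the allyl member lies 1.5 kcal/mol lower.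

The tert-butyl member's reaction energy less the allyl member's equals the energy of an exchange on paper, in which the tert-butyl member's reaction runs forwards and the allyl member's backwards.

As the level changes, the allyl member's reaction energy shifts by -5.8 kcal/mol, the tert-butyl member's by -5.7 kcal/mol; the difference reads +1.4 kcal/mol at B3LYP-D3(BJ)/def2-SVP and +1.5 kcal/mol at ωB97M-V/def2-TZVP and so changes by 0.1 kcal/mol.

In this class, where 293 pairs of 297 reactions are counted, this change of level shifts a reaction energy by 0.9 kcal/mol and the difference within a pair by 0.7 kcal/mol, median sizes; in eight pairs out of ten the difference changes by at most 1.9 kcal/mol; a lower member is named at B3LYP-D3(BJ)/def2-SVP in 188 pairs; at ωB97M-V/def2-TZVP that member stays lower in 174, gives way in none, and the call is too close in 14; this pair was itself counted.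

In the case of one more pair from this class, take the difference at ωB97M-V/def2-TZVP to be its value at B3LYP-D3(BJ)/def2-SVP: within 1.9 kcal/mol of that value eight times out of ten; in 174 of the 188 ranked pairs the lower member stays the same; for a single reaction energy the median shift is 0.9 kcal/mol, above the difference's 0.7 kcal/mol yet under two times that; whether either level is right in itself, these counts do not say.

Carried over unchanged, this pair's difference would be off by 0.1 kcal/mol, within the 1.9 kcal/mol allowed; at B3LYP-D3(BJ)/def2-SVP as at ωB97M-V/def2-TZVP, the lower reaction energy belongs to the allyl member.

How often such an estimate holds was counted on some computed cases of the class; for further cases it may hold less often.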